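What the forecaster could see was a drawing and a list. The reactant `C[CH:7]([C:4]#N)[C:2](O)(O)[OH:3]` carries three hydroxyl groups on C2, and the neighbouring carbon C7 bears a methyl group and the cyano group whose carbon is C4. The products are `C[CH:7]=[C:2](O)O` and `N#[C:4][OH:3]`. Between the two drawings O3-C4 forms, C7-C4 breaks, C2-O3 breaks, and C2-C7 rises to a double bond. The reacting atoms make a ring of four atoms at the saddle point. What the forecaster could not see was any geometry, any bond order or any energy of the calculation.

From a ring of that size the forecaster expected poor orbital overlap, and a high barrier should come with it. The forecaster reasoned that both products are high-energy tautomers, and it reasoned that the cost of making them would add to the barrier. It thought that two features could soften this. The two hydroxyl groups that remain on C2 should stabilise positive charge as O3 leaves. The cyano carbon should offer an empty orbital to the incoming oxygen. The forecaster concluded that the barrier would stay very high all the same. The forecaster inferred that a step so costly in energy should have a late, product-like transition state. On C7-C4 it expected a bond stretched well beyond its normal length. On O3-C4 the forecaster argued that C4 would have to keep both partners within a tight ring, so the new bond should be advanced while staying longer than in the product.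

The RGD1 data set reports no path followed from this saddle point at a DFT level; it assigned the saddle point to this reaction with a trained classifier. The saddle point and the energies are the set's: electronic energies at B3LYP-D3/TZVP in the gas phase, each side as the set optimised it, each molecule on its own. Ours, at B3LYP-D3(BJ)/def2-SVP on the set's geometries, are the bond orders (Wiberg, IAO basis) and the IAO charges.

The geometry of the four-atom ring comes before the energies. For the forming bond the optimised saddle point has an O3-C4 distance of 1.66 Å at the transition state. The forecast of 1.70 Å for O3-C4 was 0.04 Å too long, which counts as a hit. The bond from the cyano carbon to C7 is the next question, and the same structure shows a C7-C4 distance of 1.54 Å. On this second length, the forecast of 2.10 Å for C7-C4 was 0.56 Å too long. The third side of the ring is the bond between C2 and the departing oxygen, for which the calculation finds a C2-O3 distance of 2.22 Å.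

The bond orders speak to the same three bonds. For the two breaking bonds, the bond order of C7-C4 at the transition state, 0.87, is larger than that of C2-O3, 0.20. Expressed as shares of each bond's change: C2-O3 stands at 79% of its change in bond order at the transition state, and O3-C4 stands at 48% of its change in bond order. For the remaining bond, C7-C4 stands at 15% of its change in bond order. Over the whole set, on average the three forming and breaking bonds stand at 47% of their change in bond order. The spread among them is summarised by a synchronicity of 0.66 at the transition state. As to the position of the saddle point between the two sides, the blind forecast that the transition state would be late does not hold: the transition state is central.

The energies come next. The two sides of the reaction differ by a reaction energy that comes to 40.4 kcal/mol. For the back reaction the data set's energies give a reverse barrier above the separate products that comes to 27.8 kcal/mol. In the forward direction the saddle point stands at a barrier of 68.2 kcal/mol above the reactant. The blind forecast of 85.0 kcal/mol for the barrier was 16.8 kcal/mol too high.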